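`CC[C:1](C)=[N+:3]=[N-:9].CO[CH:6]=[CH2:8]`

Two bonds have to be made here: C1-C8 forms and N9-C6 forms. No bond is broken outright. The partners are `CC[C:1](C)=[N+:3]=[N-:9]`, which carries an ethyl and a methyl group on C1 and ends in the nitrogen N9, and `CO[CH:6]=[CH2:8]`, whose C6 bears the methoxy group while C8 is the bare methylene end. C1, N3 and N9 lie in a row in one molecule, C6 and C8 are neighbours in the other, so closing both new bonds gives a ring. As drawn, C1-N3 drops to a single bond and C8-C6 drops to a single bond. The product is `CC[C@]1(C)C[C@H](OC)N=N1`, a five-membered ring with a nitrogen-nitrogen double bond in it.

For somebody planning to use this step, the plain question is how high the hill between the two sides is. A second question comes with it: how does that height depend on the level at which it is evaluated?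

A word on bookkeeping comes before any energy: barriers are counted from the separated molecules; unless something else is named they are given in electronic energy, in the gas phase, at B3LYP-D3(BJ)/def2-SVP. The structures of the saddle point and of the minima on both sides were optimised there, and each of the two further levels is a single point on those structures.

For the hill itself the calculation finds a 10.2 kcal/mol barrier in electronic energy above the separated molecules at B3LYP-D3(BJ)/def2-SVP in the gas phase. What lies on the far side of the hill? The ring closure comes with a reaction energy in electronic energy between the separate, relaxed molecules of the two sides at B3LYP-D3(BJ)/def2-SVP in the gas phase that comes to -34.5 kcal/mol.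

What do the single points on these structures give? The computed result is a 13.9 kcal/mol barrier in electronic energy above the separated molecules at ωB97X-D/6-311+G(d,p)//B3LYP-D3(BJ)/def2-SVP in the gas phase. As for the difference, set against B3LYP-D3(BJ)/def2-SVP, ωB97X-D/6-311+G(d,p)//B3LYP-D3(BJ)/def2-SVP raises the barrier, counted from the separated molecules, by 3.7 kcal/mol, both in electronic energy in the gas phase. The two sides of the step are then separated by a reaction energy in electronic energy between the separate, relaxed molecules of the two sides at ωB97X-D/6-311+G(d,p)//B3LYP-D3(BJ)/def2-SVP in the gas phase that comes to -40.8 kcal/mol.

One single point is still to be looked at. Here the saddle point stands for a 16.2 kcal/mol barrier in electronic energy above the separated molecules at ωB97X-D/def2-TZVP//B3LYP-D3(BJ)/def2-SVP in the gas phase. The product side shows a reaction energy in electronic energy between the separate, relaxed molecules of the two sides at ωB97X-D/def2-TZVP//B3LYP-D3(BJ)/def2-SVP in the gas phase that comes to -37.8 kcal/mol. How does this barrier stand against the starting value? Set against B3LYP-D3(BJ)/def2-SVP, ωB97X-D/def2-TZVP//B3LYP-D3(BJ)/def2-SVP raises the barrier, counted from the separated molecules, by 6.0 kcal/mol, both in electronic energy in the gas phase.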